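`C/[N:6]=[N:4]/[NH2:1].NC[CH:3]=[CH2:9]`

Let us draw the ring of atoms in which the bonds change, going round the board: H1, N1, N4, N6, C3, C9 and back to H1, six atoms at the saddle point. Two molecules supply them. The triazene `C/[N:6]=[N:4]/[NH2:1]` brings H1, N1, N4 and N6; the allylamine `NC[CH:3]=[CH2:9]` brings C3 and C9. The product we are heading for is `[H]/[N:1]=[N:4]/[N:6](C)[CH:3](CN)[CH3:9]`.

We read the changes off the drawings. C3-N6 forms, and it ties the methyl-bearing nitrogen to the inner alkene carbon. C9-H1 forms at the methylene end, while N1-H1 breaks. Within the chain of three nitrogens the double bond moves: N4-N6 drops to a single bond and N1-N4 rises to a double bond. C3-C9 drops to a single bond. So one hydrogen and one carbon-nitrogen link are exchanged around a closed loop.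

The geometries of the saddle point and of the minima beside it were optimised at B3LYP-D3(BJ)/def2-SVP, and every further level is a single point on those structures. How high is the barrier, and how much does the number move when we change the level?

Before any energy goes on the board we fix our convention: what follows is electronic energy at B3LYP-D3(BJ)/def2-SVP in the gas phase wherever nothing else is named, with each barrier counted from the separated molecules. At the geometry's own level the calculation gives a barrier of 26.2 kcal/mol in electronic energy above the separated molecules at B3LYP-D3(BJ)/def2-SVP in the gas phase.

Now we take the further levels one functional at a time. For the same functional with its dispersion term left out, the calculation gives a barrier of 33.8 kcal/mol in electronic energy above the separated molecules at B3LYP/def2-SVP//B3LYP-D3(BJ)/def2-SVP in the gas phase. Next on the board, the calculation gives a barrier of 33.3 kcal/mol in electronic energy above the separated molecules at M06-2X/def2-TZVP//B3LYP-D3(BJ)/def2-SVP in the gas phase. The third functional comes out with a barrier of 33.9 kcal/mol in electronic energy above the separated molecules at ωB97M-V/def2-TZVP//B3LYP-D3(BJ)/def2-SVP in the gas phase.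

Then we write the shifts against the geometry's own level, in the same order. As for the dispersion term, at B3LYP-D3(BJ)/def2-SVP, in electronic energy, the D3(BJ) dispersion term lowers the barrier, counted from the separated molecules, by 7.6 kcal/mol. For the second functional, going from B3LYP-D3(BJ)/def2-SVP to M06-2X/def2-TZVP//B3LYP-D3(BJ)/def2-SVP, in electronic energy in the gas phase, raises the barrier, counted from the separated molecules, by 7.2 kcal/mol. For the third, going from B3LYP-D3(BJ)/def2-SVP to ωB97M-V/def2-TZVP//B3LYP-D3(BJ)/def2-SVP, in electronic energy in the gas phase, raises the barrier, counted from the separated molecules, by 7.8 kcal/mol.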